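`C[C:8]#[CH:3].N#CC[S:7][OH:1]>>C[C:8](=[CH2:3])[S@:7](CC#N)=[O:1]`

`C[C:8]#[CH:3].C1CCC([S:7][OH:1])C1>>C[C:8](=[CH2:3])[S@:7](C1CCCC1)=[O:1]`

Read from left to right, both reactions drawn here are of one class: each is a syn addition of a sulfenic acid to an alkyne over five centres, giving the vinyl sulfoxide.

One thing changes between the two drawings: the group on S7 is a cyanomethyl group in the cyanomethyl member and a cyclopentyl group in the cyclopentyl member. S7 gains a bond in the reaction, so the change sits directly on a reacting atom. In the cyanomethyl member, a methylene carbon joins S7 to the cyano group. In the cyclopentyl member, S7 is attached to one carbon of a saturated ring. That ring has five carbons. The other partner is the same in both reactions: propyne, a three-carbon alkyne with a methyl group on C8 and a terminal hydrogen on C3. In each sulfenic acid, S7 is bonded to O1, and O1 carries the hydrogen H1. Two bonds form and one breaks: C3-H1 and C8-S7 form, and O1-H1 breaks. H1 ends up on the terminal alkyne carbon C3, and sulfur ends up on the inner carbon C8. C3-C8 is a triple bond in propyne and a double bond in the product. O1 stays on S7 as the sulfoxide oxygen, and S7-O1 goes from a single to a double bond as drawn. Each product is a vinyl sulfoxide with a terminal methylene carbon, C3, double-bonded to C8, which holds the methyl group and S7.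

Gaps of 1.0 kcal/mol or less are left uncalled; the numbers compared are electronic energies in the gas phase; the zero of both barriers is the separated molecules; no structure is optimised anew for either level: the geometries are those of B3LYP-D3(BJ)/def2-SVP. At B3LYP-D3(BJ)/def2-SVP the calculation gives 9.6 kcal/mol for the cyanomethyl member and 7.5 kcal/mol for the cyclopentyl member: the two lie 2.1 kcal/mol apart, and the cyclopentyl member has the lower barrier. At ωB97M-V/def2-TZVP one finds a barrier of 16.2 kcal/mol for the cyanomethyl member and of 13.7 kcal/mol for the cyclopentyl member; the cyclopentyl member's is the lower by 2.5 kcal/mol. The cyanomethyl member's barrier moves by +6.6 kcal/mol from B3LYP-D3(BJ)/def2-SVP to ωB97M-V/def2-TZVP, the cyclopentyl member's by +6.2 kcal/mol; the gap, the cyclopentyl member's barrier less the cyanomethyl member's, goes from -2.1 kcal/mol to -2.5 kcal/mol: a move of 0.4 kcal/mol. Taking the counted pairs of the class together, 274 pairs of 197 reactions, the same change of level moves a barrier by 6.2 kcal/mol in the median and a pair's gap by 0.3 kcal/mol, sizes without sign; eight of ten gaps move by 0.8 kcal/mol or less; the order that is called at B3LYP-D3(BJ)/def2-SVP, in 119 pairs, stands at ωB97M-V/def2-TZVP in 107, is turned round in none and is too close to call in 12; the count takes in this pair too. Should a further pair of this class come up, the estimate of the gap at ωB97M-V/def2-TZVP is the gap at B3LYP-D3(BJ)/def2-SVP, to within 0.8 kcal/mol in eight cases of ten; a barrier by itself moves by 6.2 kcal/mol in the median, at least twice as far as a gap (0.3 kcal/mol); the 0.8 kcal/mol comes from the spread of the gaps' moves and says nothing of the error of either level. For this pair the gap's move is 0.4 kcal/mol: within the 0.8 kcal/mol that covers eight cases of ten; the cyclopentyl member has the lower barrier at B3LYP-D3(BJ)/def2-SVP and at ωB97M-V/def2-TZVP alike: the order holds.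

How often such an estimate holds was counted on some computed cases of the class; for further cases it may hold less often.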